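`C[CH2:1][C@H:9](C(F)(F)F)[O:6][CH:3]=[O:7]`

Look at H1-O7, H1-C1 and C9-O6, the bonds you have to make and break in this reaction: `C[CH2:1][C@H:9](C(F)(F)F)[O:6][CH:3]=[O:7]>>C/[CH:1]=[CH:9]/C(F)(F)F.[O:6]=[CH:3][OH:7]`. As drawn, from left to right, this step is an ester pyrolysis (syn elimination of an acid from a carboxylic or carbonic ester). What do you start from? One molecule, `C[CH2:1][C@@H:9]([O:6][CH:3]=[O:7])C(F)(F)F`, the formate ester of a secondary alcohol, with the ester oxygen O6 bound to the stereocentre C9 and the carbonyl oxygen O7 bound to the formyl carbon C3. What do you end with? Two molecules: the alkene `C/[CH:1]=[CH:9]/C(F)(F)F`, drawn trans, and formic acid, `[O:6]=[CH:3][OH:7]`. Which bond is new? H1-O7 forms, and it turns O7 into the hydroxyl oxygen of the acid. Which bonds are gone? H1-C1 breaks, taking one of the two hydrogens from C1, and C9-O6 breaks, parting the formate unit from the carbon chain. And the bonds between these atoms? C1-C9 rises to a double bond, which is the alkene of the product. O6-C3 rises to a double bond, and C3-O7 drops to a single bond. What sits on the reacting carbons? A trifluoromethyl group stands on C9, and a methyl group stands on C1. At the transition state the reacting atoms H1, C1, C9, O6, C3 and O7 form a ring of six atoms. Everything here is at B3LYP-D3(BJ)/def2-SVP in the gas phase, the geometries and harmonic frequencies too; throughout this class one molecule becomes two; for both reaction energies the reactant side's energy is taken off the product side's: a difference between the separate, relaxed molecules of the two sides. For this step the calculation gives a reaction energy of 18.9 kcal/mol in electronic energy and of 15.8 kcal/mol with zero-point energy: its correction is -3.1 kcal/mol. Zero-point energy is what vibrations hold even at absolute zero; two molecules made from one have fewer vibrations together than the one had. Over 8,144 computed steps of every class in which one molecule becomes two (up to 24 non-hydrogen atoms), around a median of -3.8 kcal/mol, four in five of the corrections lie from -5.0 kcal/mol to -2.4 kcal/mol; a step of an unknown class can go by this: take 3.8 kcal/mol off its electronic reaction energy, give or take 1.4 kcal/mol. Among 226 counted steps of this class the median correction is -3.0 kcal/mol; -3.5 kcal/mol to -2.4 kcal/mol holds four in five; the step told here stands inside that range. Knowing the class sharpens the estimate: take 3.0 kcal/mol off the electronic reaction energy of a further step to reach the one with zero-point energy, margin 0.6 kcal/mol (how far that range reaches from its median); a margin here is on the correction alone, not on the reaction energy's own accuracy. This step by the coarser rule: 15.1 kcal/mol, against 15.8 kcal/mol from the calculation, a gap of 0.7 kcal/mol, inside that rule's margin of 1.4 kcal/mol. The class's rule on this step: 18.9 kcal/mol less 3.0 kcal/mol gives 15.9 kcal/mol, 0.1 kcal/mol from the computed 15.8 kcal/mol, inside the class's margin of 0.6 kcal/mol; the nearer estimate is the class's.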